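A chemist handed this step has the drawing and little else, and the forecaster was in that position. It saw the structures, the bonds that change, the level of theory, the medium and what was asked. It saw no number from the calculation.

The starting material is `CC[C@@H]1[C@@H](C)[C@:9]2(C)[N:4]=[CH:5][C@H:3]1[N:8]=[N:1]2`, a six-membered ring with one nitrogen in it and a bridge across the top. The bridge is two nitrogens, N1 and N8, joined by a double bond, and it spans the ring from C9 to C3. C9 carries a methyl group and is bonded to N4, and N4 is double-bonded to C5. C3 carries a hydrogen and is bonded to C5. In the step, C9-N1 and N8-C3 break, the bridge leaves as `[N:8]#[N:1]`, and the ring stays behind as `CC[C@H]1[CH:3]=[CH:5][N:4]=[C:9](C)[C@@H]1C`. N1-N8 rises to a triple bond. Inside the ring, C9-N4 rises to a double bond, C3-C5 rises to a double bond and C5-N4 drops to a single bond.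

The forecaster reasoned that the two bonds to the bridge were unequal. It reasoned that the methyl group and the neighbouring carbon-nitrogen double bond at C9 would ease the break of C9-N1. It expected C3 to support its break less well, so C9-N1 should be the longer of the two at the transition state. The forecaster argued that two bonds weakening at the same moment would be expensive in energy. It judged that both bonds would need a good stretch before the bridge could go, and it pictured the transition state as central.

Now to the calculation. The saddle point of the step has a single imaginary frequency of 493i cm-1. Take the bridge bond at C9. The optimised structures have C9-N1 measuring 1.52 Å at the reactant end of the path and C9-N1 measuring 1.81 Å at the transition state. The forecast of 2.18 Å for C9-N1 came out 0.37 Å too long. Across the ring, at the other end of the bridge, the calculation has N8-C3 measuring 1.51 Å at the reactant end of the path and N8-C3 measuring 1.84 Å at the transition state. The forecast of 2.02 Å for N8-C3 came out 0.18 Å too long. Side by side, C9-N1 at the transition state, 1.81 Å, and N8-C3, 1.84 Å, are about the same.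

Lengths are one measure, and bond orders are another; the bond orders are of Wiberg's kind, in the IAO basis and the charges are IAO charges, at B3LYP-D3(BJ)/def2-SVP. The two bridge bonds show a C9-N1 bond order of 0.56 at the transition state and an N8-C3 bond order of 0.57. The ring carries a C9-N4 bond order of 1.25, a C3-C5 bond order of 1.24 and a C5-N4 bond order of 1.59. The pair of nitrogens has an N1-N8 bond order of 2.33. Put as progress, C9-N1 stands at 38% of its change in bond order, and N8-C3 stands at 39% of its change in bond order. Over both, the two breaking bonds have made 39% of their change in bond order on average. On where the saddle point sits along the path, the blind forecast that the transition state would be central does not hold: this is an early transition state. Comparing the two bridge bonds, N8-C3 and C9-N1 are about equally far along at the transition state, with a synchronicity of 0.99 at the transition state. Along the path the bonds change in one stage, and along the path N8-C3 and C9-N1 change together.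

That leaves the energy of the step, and for it what follows is free energy (harmonic, 1 M) at ωB97M-V/def2-TZVP on geometries from B3LYP-D3(BJ)/def2-SVP in the gas phase wherever nothing else is named, with each barrier counted from the minimum at the reactant end of the path. From end to end the step comes with a -43.2 kcal/mol reaction energy in free energy (harmonic, 1 M) between the minima at the two ends of the path at ωB97M-V/def2-TZVP//B3LYP-D3(BJ)/def2-SVP in the gas phase. For the climb to the saddle point, keeping the structures of the saddle point and of the minima on both sides as B3LYP-D3(BJ)/def2-SVP gave them, the barrier in free energy (harmonic, 1 M) above the minimum at the reactant end of the path in the gas phase is 5.2 kcal/mol at B3LYP-D3(BJ)/def2-SVP, 4.6 kcal/mol at B3LYP/6-31G(d), 5.0 kcal/mol at B3LYP-D3(BJ)/6-31G(d), 8.9 kcal/mol at ωB97X-D/6-311+G(d,p) and 8.5 kcal/mol at ωB97M-V/def2-TZVP. The blind forecast of 27.0 kcal/mol for the barrier in free energy (harmonic, 1 M) above the minimum at the reactant end of the path at ωB97M-V/def2-TZVP//B3LYP-D3(BJ)/def2-SVP in the gas phase came out 18.5 kcal/mol too high.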